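Across `CC(=O)[N-:7]/[N+:8](C)=[N:5]/C.C/[CH:9]=[CH:2]/[N+](=O)[O-]>>CC(=O)[N:7]1[N:8](C)[N:5](C)[C@@H:9](C)[C@@H:2]1[N+](=O)[O-]`, the bonds that have to be made are N5-C9 and N7-C2. The step drawn here, read from left to right, is a 1,3-dipolar cycloaddition of an azimine to an alkene. N5-N8, drawn double on the left, drops to a single bond, and C9-C2, the double bond of the alkene, drops to a single bond as well. The first molecule on the left is an open chain of three nitrogens. Its terminal atom N7 bears the formal negative charge and carries an acetyl group; its middle atom N8 bears the formal positive charge and carries a methyl group; its other terminal atom N5 carries a methyl group. The second molecule is the alkene, with a methyl group on C9 and the nitro group on C2, the two groups drawn trans across the double bond. The new bonds join the acetyl-bearing end of the chain to the nitro-bearing carbon and the methyl-bearing end to the methyl-bearing carbon. The single molecule on the right is a five-membered ring of three nitrogens and two carbons, made up of N7, N8, N5, C9 and C2. The formal charges on N7 and N8 are gone in this ring, and C9 and C2 are drawn as stereocentres. In this class two molecules become one; geometries, harmonic frequencies and energies are all computed at B3LYP-D3(BJ)/def2-SVP in the gas phase; each reaction energy is the difference between the separate, relaxed molecules of the two sides: what the product side has, less what the reactant side has. The correction of this step is +4.4 kcal/mol: its reaction energy is -46.5 kcal/mol in electronic energy and -42.1 kcal/mol with zero-point energy. The correction is a change in zero-point energy, the energy that every vibration keeps even at absolute zero: one molecule made from two has more vibrations than the two had together. Over 22,029 computed steps of every class in which two molecules become one (up to 28 non-hydrogen atoms), the middle one of the corrections is +4.5 kcal/mol; four in five stay between +3.4 kcal/mol and +5.6 kcal/mol; without a class to go by, the estimate is the electronic reaction energy plus 4.5 kcal/mol, give or take 1.1 kcal/mol. That margin comes from the classes counted, most of them cycloadditions, and holds less often outside them. Counting this class alone, 232 steps give a median correction of +4.6 kcal/mol, four in five between +4.2 kcal/mol and +5.1 kcal/mol; this step's own correction lies inside that range. To estimate the reaction energy with zero-point energy of a further step of this class, add 4.6 kcal/mol to its electronic reaction energy and allow 0.5 kcal/mol, as far as that range reaches from the median; the two margins come from how far the corrections scatter; the error of the level itself is in neither. This step by the coarser rule: -42.0 kcal/mol, against -42.1 kcal/mol from the calculation, a gap of 0.1 kcal/mol, inside that rule's margin of 1.1 kcal/mol. The class's rule yields -46.5 kcal/mol plus 4.6 kcal/mol, that is -41.9 kcal/mol, and leaves 0.2 kcal/mol to the computed -42.1 kcal/mol: inside the class's margin of 0.5 kcal/mol; on this step the rule by the count of molecules is the closer of the two.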